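Which groups stand on the reacting atoms of `C[c:5]1o[n:6][c:1](N)[c:4]1C>>C[C@:5]12O[N:6]1[C:1](N)=[C:4]2C`? C1 bears an amino group, C4 and C5 each bear a methyl group, and N6 has ring neighbours alone.

A carbon-nitrogen bond forms, an aromatic carbon-carbon bond becomes a double bond, an aromatic carbon-carbon bond becomes a single bond, an aromatic carbon-nitrogen bond becomes a single bond, an aromatic carbon-oxygen bond becomes a single bond and an aromatic nitrogen-oxygen bond becomes a single bond: this step and the other members of its class, steps that start from one molecule, taken from two public data sets and computed anew, share this pattern of bonds. For the class it counts which bonds change and which of them share an atom, nothing else in the molecule; no member has more than 10 non-hydrogen atoms.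

What is the reactant? It is an isoxazole, a five-membered aromatic ring in which the ring oxygen links C5 to N6, N6 is joined to C1, C1 to C4, and C4 back to C5. C4 is the ring carbon between C1 and C5, which places its methyl group next to both the amino group and the other methyl group.

Which bonds change between the labelled atoms? C5 and N6, both bonded to the ring oxygen, become bonded to each other: C5-N6 forms. C5-C4 drops to a single bond, and C1-N6 drops to a single bond. C1-C4 rises to a double bond.

What is new in the product? It is a bicycle with two new rings that share the C5-N6 bond: a three-membered ring of C5, N6 and the oxygen, and a four-membered ring of C5, N6, C1 and C4. C5 now bears its methyl group, the oxygen, N6 and C4, and is drawn as a stereocentre. N6 bears the oxygen, C5 and C1. The new double bond carries the amino group at C1 and the methyl group at C4.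

Geometries from B3LYP-D3(BJ)/def2-SVP; on them electronic energies in the gas phase, barriers from the minimum at the reactant end of the path.

The barrier of this step: 89.9 kcal/mol at M06-2X/def2-TZVP; 88.7 kcal/mol at ωB97M-V/def2-TZVP; the move, -1.2 kcal/mol. In its class, 33 steps computed alike, the same change comes to -1.3 kcal/mol in the median and to between -1.9 kcal/mol and -1.1 kcal/mol in eight of ten: this step lies inside that span. What to allow for on a next step of this class computed alike: 0.6 kcal/mol around the barrier at M06-2X/def2-TZVP with the class's median added, as in eight of ten or more of these steps. If nothing is added, this step's barrier at M06-2X/def2-TZVP is 1.2 kcal/mol off the one at ωB97M-V/def2-TZVP; the class's median added gives a sum of 88.6 kcal/mol, 0.1 kcal/mol away: within the allowance. This step is itself among the 33 steps counted.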